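For the step `Clc1cccc([N:4]=[N+:8]=[N-:3])c1.CO/[CH:5]=[CH:9]/[N+](=O)[O-]>>CO[C@@H:5]1[N:3]=[N:8][N:4](c2cccc(Cl)c2)[C@H:9]1[N+](=O)[O-]`, how high is the barrier at each level of theory available, and how does each value stand against the level at which the structures were optimised?

Two bonds have to be made: N4-C9 and N3-C5. N4 is the azide nitrogen that carries the chlorophenyl ring, and C9 is the alkene carbon that carries the nitro group. N3 is the terminal nitrogen of the azide, and C5 is the alkene carbon that carries the methoxy group. No bond is lost outright in the drawing: C9-C5 drops to a single bond, and N4-N8 drops to a single bond. The product holds a five-membered ring of C5, N3, N8, N4 and C9. The step drawn here, read from left to right, is a 1,3-dipolar cycloaddition of an azide to an alkene.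

At the saddle point the reacting atoms form a ring of five atoms. That saddle point and the minima on both sides were optimised at B3LYP-D3(BJ)/def2-SVP, and each other level here is a single point on those structures. How high is the barrier at the level of the optimisation? What does each other level give for it? What does each give for the reaction energy? To fix the terms, energies are given in electronic energy at B3LYP-D3(BJ)/def2-SVP in the gas phase and a barrier is counted from the separated molecules, unless something else is named.

The reference is a 17.6 kcal/mol barrier at B3LYP-D3(BJ)/def2-SVP in the gas phase, in electronic energy, above the separated molecules. With the basis set changed alone, the calculation on those geometries yields a 21.8 kcal/mol barrier at B3LYP-D3(BJ)/def2-TZVP//B3LYP-D3(BJ)/def2-SVP in the gas phase, in electronic energy, above the separated molecules. With the functional changed alone, the calculation arrives at a 21.8 kcal/mol barrier at ωB97X-D/def2-SVP//B3LYP-D3(BJ)/def2-SVP in the gas phase, in electronic energy, above the separated molecules. Another functional, on the basis set of the first single point, brings a 23.4 kcal/mol barrier at ωB97M-V/def2-TZVP//B3LYP-D3(BJ)/def2-SVP in the gas phase, in electronic energy, above the separated molecules. The last single point, with a functional and a basis set from other families, stands at a 22.0 kcal/mol barrier at M06-2X/6-311+G(d,p)//B3LYP-D3(BJ)/def2-SVP in the gas phase, in electronic energy, above the separated molecules.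

Now the reaction energies. For the minima on both sides, the reference is a -22.2 kcal/mol reaction energy at B3LYP-D3(BJ)/def2-SVP in the gas phase, in electronic energy, between the separate, relaxed molecules of the two sides. With the basis set changed alone, the figure is a -15.6 kcal/mol reaction energy at B3LYP-D3(BJ)/def2-TZVP//B3LYP-D3(BJ)/def2-SVP in the gas phase, in electronic energy, between the separate, relaxed molecules of the two sides. With the functional changed alone, it is a -28.9 kcal/mol reaction energy at ωB97X-D/def2-SVP//B3LYP-D3(BJ)/def2-SVP in the gas phase, in electronic energy, between the separate, relaxed molecules of the two sides. The third single point returns a -26.8 kcal/mol reaction energy at ωB97M-V/def2-TZVP//B3LYP-D3(BJ)/def2-SVP in the gas phase, in electronic energy, between the separate, relaxed molecules of the two sides. The fourth returns a -26.6 kcal/mol reaction energy at M06-2X/6-311+G(d,p)//B3LYP-D3(BJ)/def2-SVP in the gas phase, in electronic energy, between the separate, relaxed molecules of the two sides.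

What remains is the size of each shift in the barrier against the level of the optimisation, with the levels taken in the same order. To begin, from B3LYP-D3(BJ)/def2-SVP to B3LYP-D3(BJ)/def2-TZVP//B3LYP-D3(BJ)/def2-SVP the barrier, counted from the separated molecules, rises by 4.2 kcal/mol; both barriers are in electronic energy in the gas phase. Next, from B3LYP-D3(BJ)/def2-SVP to ωB97X-D/def2-SVP//B3LYP-D3(BJ)/def2-SVP the barrier, counted from the separated molecules, rises by 4.2 kcal/mol; both barriers are in electronic energy in the gas phase. Third, from B3LYP-D3(BJ)/def2-SVP to ωB97M-V/def2-TZVP//B3LYP-D3(BJ)/def2-SVP the barrier, counted from the separated molecules, rises by 5.8 kcal/mol; both barriers are in electronic energy in the gas phase. Finally, from B3LYP-D3(BJ)/def2-SVP to M06-2X/6-311+G(d,p)//B3LYP-D3(BJ)/def2-SVP the barrier, counted from the separated molecules, rises by 4.4 kcal/mol; both barriers are in electronic energy in the gas phase.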